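I start from the drawing: `COC(=O)[CH:4]=[N+:6]=[N-:9].FC(F)(F)[N:1]=[CH2:3]>>COC(=O)[C@H:4]1[N:6]=[N:9][N:1](C(F)(F)F)[CH2:3]1`. C4 carries the ester group and one hydrogen, and it is double-bonded to N6. N6 bears the formal positive charge, and N9, the terminal nitrogen, bears the formal negative charge. On the other molecule, N1 carries the trifluoromethyl group and C3 is a methylene end. Partner A is `COC(=O)[CH:4]=[N+:6]=[N-:9]`, which bears C4, N6 and N9, and partner B is `[CH2:3]=[N:1]C(F)(F)F`, which bears N1 and C3. The step drawn here, read from left to right, is a 1,3-dipolar cycloaddition of a diazo compound to an imine.

Now I list the changes. C4-C3 forms. N9-N1 forms. C3-N1 drops to a single bond, and C4-N6 drops to a single bond. The product is a ring of five atoms. That leaves me with questions. Does an intermediate sit on the way? Which new bond leads? Which partner gives electrons? How high is the climb, and where does it end?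

I take the intermediate question now. The path has a single stage. My next stop is the saddle point, a true one with a single imaginary frequency of 481i cm-1. The two forming bonds there measure 1.97 Å for C4-C3 and 2.33 Å for N9-N1 at the transition state. I compare them with the finished ring, which has C4-C3 measuring 1.54 Å at the product end of the path and N9-N1 measuring 1.38 Å.

Lengths are one measure, and I want a second. The bond orders are of Wiberg's kind, in the IAO basis and the charges are IAO charges, at B3LYP-D3(BJ)/def2-SVP. The saddle point has C4-C3 with a bond order of 0.51 at the transition state and N9-N1 with a bond order of 0.24. The two bonds drawn double show C4-N6 with a bond order of 1.14 and C3-N1 with a bond order of 1.45. Now I put the new bonds on a scale from start to finish: C4-C3 stands at 51% of its change in bond order, and N9-N1 stands at 22% of its change in bond order. Along the path N9-N1 lags behind C4-C3. What does the motion across the saddle consist of? Of the stretching of the two forming bonds in the imaginary mode, C4-C3 makes up 83%. Where does the whole structure lie between the two ends? On average the two forming bonds stand at 37% of their change in bond order at the transition state, and the saddle point is early.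

Next comes the flow of electrons. Partner A has given up 0.25 e of charge at the transition state, and partner B has taken up 0.25 e of charge at the transition state. I check the carbon of partner A, atom by atom. The start has C4 with a charge of -0.28 e at the reactant end of the path, and the saddle point has C4 with a charge of -0.16 e at the transition state. For the frontier orbitals, the gap from the HOMO of partner A to the LUMO of partner B at B3LYP-D3(BJ)/def2-SVP, 5.1 eV, is smaller than the gap from the HOMO of partner B to the LUMO of partner A at B3LYP-D3(BJ)/def2-SVP, 6.3 eV.

Only the energy is left, so I fix the convention. Barriers are counted from the separated molecules; unless something else is named they are given in electronic energy, in the gas phase, at ωB97M-V/def2-TZVP//B3LYP-D3(BJ)/def2-SVP. For the climb, the calculation gives a 13.6 kcal/mol barrier in electronic energy above the separated molecules at ωB97M-V/def2-TZVP//B3LYP-D3(BJ)/def2-SVP in the gas phase. The step ends with a reaction energy of -21.4 kcal/mol in electronic energy between the separate, relaxed molecules of the two sides at ωB97M-V/def2-TZVP//B3LYP-D3(BJ)/def2-SVP in the gas phase.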